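`C[C@@H:2](C1CCCC1)[C:9](=O)[CH:1]=[N+:3]=[N-:6]`

Which bonds change, and between which labelled atoms, when the diazo compound of this step gives the two molecules on its product side? The groups at the reacting atoms can be read off the drawing: C9 is a carbonyl carbon bonded to both C2 and C1; C2 carries a hydrogen, a methyl group and a cyclopentyl group, a ring of five carbons; C1 carries a hydrogen and the diazo group, made up of N3 and N6. The step as drawn is `C[C@@H:2](C1CCCC1)[C:9](=O)[CH:1]=[N+:3]=[N-:6]>>C[C@@H:2](C1CCCC1)[CH:1]=[C:9]=O.[N:3]#[N:6]`. The step drawn here, read from left to right, is a Wolff rearrangement. The reactant `C[C@H:2]([C:9](=O)[CH:1]=[N+:3]=[N-:6])C1CCCC1` is a single molecule with a formal positive charge on N3 and a formal negative charge on N6. The product side holds two neutral molecules. One is the ketene `C[C@H:2]([CH:1]=[C:9]=O)C1CCCC1`, the other is dinitrogen `[N:3]#[N:6]`. The new bond is C2-C1. C2-C9 breaks, and C1-N3 breaks. C9-C1 rises to a double bond. N3-N6, drawn double in the reactant, is a triple bond in dinitrogen. In the ketene, C1 carries its hydrogen, C2 and C9, and C9 carries C1 and its oxygen alone.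

A reaction energy is the difference between the separate, relaxed molecules of the two sides; all energies are electronic energies in the gas phase; the two levels differ in how the energy is computed, not in the structures: the geometries are those of B3LYP-D3(BJ)/def2-SVP. The reaction energy of this step is -31.1 kcal/mol at M06-2X/def2-TZVP, -32.4 kcal/mol at ωB97M-V/def2-TZVP: a shift of -1.3 kcal/mol. For this class (110 counted steps), the median shift is -1.4 kcal/mol, with eight of ten between -1.6 kcal/mol and -1.2 kcal/mol; this step is among those counted and lies inside that span. As to a further step of the class, the reaction energy at ωB97M-V/def2-TZVP is estimated as the one at M06-2X/def2-TZVP less 1.4 kcal/mol, usually to within 0.2 kcal/mol, as far as that span reaches from the median; the margin is on the shift between the two levels alone, not on how accurate either level is. Worked on this step, -31.1 kcal/mol less 1.4 kcal/mol makes -32.5 kcal/mol; the value computed at ωB97M-V/def2-TZVP is -32.4 kcal/mol; the difference, 0.1 kcal/mol, is inside the margin.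

How often such an estimate holds was counted on some computed cases of the class; for further cases it may hold less often.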